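Look at the cation `[CH2:6]=[CH:3][C+](CC)[C:1](=[CH2:9])C(F)(F)F`. Its positive carbon carries an ethyl group and two arms: a vinyl arm, made of C3 and C6, and a second arm in which C1 bears a trifluoromethyl group and a methylene end, C9. What sits on the atoms that must meet? C6 and C9 are both methylene ends, and the trifluoromethyl group stands on C1, right next to C9. Here is the whole step: `CC[C+]([CH:3]=[CH2:6])[C:1](C(F)(F)F)=[CH2:9]>>CCC1=[C:1](C(F)(F)F)[CH2:9][CH2:6][CH+:3]1`. The step drawn here, read from left to right, is a 4 pi electrocyclic ring closure of a pentadienyl cation.

What has to change? C6-C9 forms, and that is the one new bond. C6-C3 drops to a single bond, and C1-C9 drops to a single bond. Now look at the product, `CCC1=[C:1](C(F)(F)F)[CH2:9][CH2:6][CH+:3]1`. Its ring has five atoms. The positive charge stands on C3, and C1 is double-bonded to the carbon with the ethyl group. Two questions stay open: how far has the ring closed at the transition state, and how high is the pass?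

Take the geometry. The calculation has C6-C9 measuring 2.21 Å at the transition state, and then C6-C9 measuring 1.53 Å at the product end of the path. For the bonding picture, you need one convention: by bond order is meant the Wiberg bond order in the IAO basis, by charge the IAO charge, at B3LYP-D3(BJ)/def2-SVP. How far has the new bond come? The saddle point has a C6-C9 bond order of 0.37 at the transition state, and C6-C9 has made 33% of its change in bond order. And the two double bonds of the reactant? You find a C6-C3 bond order of 1.46 at the transition state and a C1-C9 bond order of 1.46. This is an early transition state, and the path has a single stage.

Do the two methylene ends pick up charge on the way in? The reactant has C6 with a charge of -0.12 e at the reactant end of the path and C9 with a charge of -0.14 e. The saddle point has C6 with a charge of -0.15 e at the transition state and C9 with a charge of -0.17 e.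

How high is the pass, then? Unless something else is named, an energy here is an electronic energy at ωB97M-V/def2-TZVP on geometries from B3LYP-D3(BJ)/def2-SVP in the gas phase, and a barrier is counted from the reactant at its lowest located minimum. The climb comes out as a barrier in electronic energy above the reactant at its lowest located minimum at ωB97M-V/def2-TZVP//B3LYP-D3(BJ)/def2-SVP in the gas phase that comes to 7.5 kcal/mol. And where does the step end? For the whole step you get a -20.9 kcal/mol reaction energy in electronic energy between the separate, relaxed molecules of the two sides at ωB97M-V/def2-TZVP//B3LYP-D3(BJ)/def2-SVP in the gas phase.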